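Which bonds have to be made and broken in `C/[N:1]=[N+:8](\C)[N-:6]C(=O)C(F)(F)F.C[C:5]#[C:2]C(F)(F)F>>C[N:1]1[N:8](C)[N:6](C(=O)C(F)(F)F)[C:2](C(F)(F)F)=[C:5]1C`, and what stands at each reacting atom?

Two bonds have to be made, N1-C5 and N6-C2, and no pair of atoms bonded on the left comes apart. The step drawn here, read from left to right, is a 1,3-dipolar cycloaddition of an azimine to an alkyne.

The left side holds two molecules. The azimine `C/[N:1]=[N+:8](\C)[N-:6]C(=O)C(F)(F)F` is an open chain of three nitrogens, N1, N8 and N6. N1 is one terminal nitrogen: it carries a methyl group and is doubly bonded to N8. N8 is the central nitrogen, and it carries the second methyl group and a formal positive charge. N6 is the other terminal nitrogen, with a formal negative charge and a trifluoroacetyl group bound through its carbonyl carbon. The alkyne `C[C:5]#[C:2]C(F)(F)F` has C5 and C2 joined by a triple bond, with a methyl group on C5 and a trifluoromethyl group on C2.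

The right side is the single molecule `C[C:5]1=[C:2](C(F)(F)F)[N:6](C(=O)C(F)(F)F)[N:8](C)[N:1]1C`, an uncharged five-membered ring of N1, N8, N6, C2 and C5. The new bond N1-C5 joins the nitrogen bearing a methyl group to the carbon bearing a methyl group, and the new bond N6-C2 joins the acylated nitrogen to the carbon bearing the trifluoromethyl group. N1-N8 drops to a single bond. C5-C2 is a double bond in the ring. The formal charges on N8 and N6 are gone.

By reaction energy is meant the difference between the separate, relaxed molecules of the two sides; one set of geometries, optimised at B3LYP-D3(BJ)/def2-SVP, serves both levels; the energies are electronic, in the gas phase. From M06-2X/def2-TZVP to ωB97M-V/def2-TZVP this step's reaction energy goes from -58.3 kcal/mol to -62.0 kcal/mol; that is a shift of -3.7 kcal/mol. For this class (413 counted steps), shifts run from -3.7 kcal/mol to -1.8 kcal/mol in eight cases of ten, with a median of -2.8 kcal/mol; among those counted, this step lies at the lower end of that span. As to a further step of the class, take 2.8 kcal/mol off the value at M06-2X/def2-TZVP, and the result estimates its reaction energy at ωB97M-V/def2-TZVP, with a margin of 1.0 kcal/mol, as far as that span reaches from the median; that margin is on the change of level alone. Applied to this step, the rule turns -58.3 kcal/mol into -61.1 kcal/mol (less 2.8 kcal/mol); the calculation at ωB97M-V/def2-TZVP has -62.0 kcal/mol, 0.9 kcal/mol away, inside the margin.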